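Let us put the step on the board as drawn: `C[Si](C)(C)[C:2]1=[CH:4][CH2:5][S:7](=O)(=O)[C@@H:6]1C>>C[Si](C)(C)/[C:2](=[CH:6]/C)[CH:4]=[CH2:5].O=[S:7]=O`. We read the left side and go round the ring at an easy pace. C2 carries the trimethylsilyl group, and a double bond joins it to C4, which has one hydrogen. C4 is bonded to C5, a plain methylene with two hydrogens and nothing else on it. Then comes S7 with its two oxygens. S7 is bonded to C6, which carries a methyl group and one hydrogen. C6 is bonded back to C2, so the silyl-bearing carbon and the methyl-bearing carbon stand side by side. That makes a five-membered ring with sulfur as its one atom other than carbon. Each of the two atoms bonded to S7 is a ring carbon, C5 on one side and C6 on the other. The right side holds two molecules: the diene, with the silyl group still on C2, and sulfur dioxide.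

As drawn, from left to right, this step is a cheletropic loss of sulfur dioxide from a 3-sulfolene to a diene.

Which bonds have to change? C6-S7 and C5-S7 break, so S7 leaves with its two oxygens. C6-C2 rises to a double bond, C4-C5 rises to a double bond, and C2-C4 drops to a single bond.

What would one expect from these structures alone? The forecaster pictured one single event that would break both carbon-sulfur bonds and shift the ring double bond. It reasoned that the path would run in one continuous stage. The forecaster thought the two bonds to sulfur would differ, with an unsubstituted methylene at C5 and a methyl-bearing carbon at C6. Stretching C6-S7 should put partial radical or allylic character on a secondary carbon beside the silyl-bearing C2. The forecaster concluded that this bond should lengthen first and that C5-S7 should come next. The forecaster judged that the fragmentation would be uphill in electronic energy. That should push the transition state toward the middle of the path. The forecaster reasoned that the methyl and silyl groups would lower the barrier of a simple cyclic sulfone only a little. It guessed a definite figure for that barrier.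

Now we turn to the calculation, with two conventions on the board. Unless something else is named, an energy here is an electronic energy at B3LYP-D3(BJ)/def2-SVP in the gas phase, and a barrier is counted from the minimum at the reactant end of the path. For the bonds we follow, the charges are IAO charges and the bond orders are of Wiberg's kind, in the IAO basis.

We start at the reactant end and keep our eyes on the two bonds to sulfur, the pair that ties S7 into the ring. Our first stop lies on the way up to the saddle point. At 24% of the stretch of the path in which the bonds change the electronic energy at B3LYP-D3(BJ)/def2-SVP in the gas phase is 15.5 kcal/mol above the minimum at the reactant end of the path, with C6-S7 at 2.02 Å (bond order 0.60), C5-S7 at 2.13 Å (0.55).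

Next we go to the top of the climb, and we ask two things there: how high, and where. The calculation reports a barrier in electronic energy above the minimum at the reactant end of the path at B3LYP-D3(BJ)/def2-SVP in the gas phase that comes to 22.4 kcal/mol. Beside it on the board stands a barrier in electronic energy above the minimum at the reactant end of the path at ωB97M-V/def2-TZVP//B3LYP-D3(BJ)/def2-SVP in the gas phase that comes to 37.9 kcal/mol. On the barrier: the blind forecast of 33.0 kcal/mol for the barrier in electronic energy above the minimum at the reactant end of the path at B3LYP-D3(BJ)/def2-SVP in the gas phase lies 10.6 kcal/mol over the calculated value.

And where along the path does the transition state lie? The transition state lies at 51% of the stretch of the path in which the bonds change. The blind forecast that the transition state would be central holds: judged by how far the bond changes have come, the transition state is central.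

How do C6-S7 and C5-S7 go, together or one after the other? C6-S7 is half changed at 48% of the stretch of the path in which the bonds change, and C5-S7 is half changed at 43% of that stretch. Concerning their sequence, the blind forecast that C6-S7 would change before C5-S7 along the path stays open: the calculation does not settle it.

And how many stages does the path have? The forecast that the path would run in one stage holds: along the path the bonds change in one stage.

Past the top we go to the last point that we mark on the board, and we look once more at the distances from S7 to C5 and C6. At 100% of the stretch of the path in which the bonds change the electronic energy at B3LYP-D3(BJ)/def2-SVP in the gas phase is 12.1 kcal/mol above the minimum at the reactant end of the path, with C6-S7 at 2.79 Å (bond order 0.07), C5-S7 at 2.87 Å (0.05). The point at 100% of that stretch is not the path's end: its energy stands 11.6 kcal/mol above the minimum at the product end of the path. Over the whole step the calculation finds a reaction energy of 0.5 kcal/mol in electronic energy between the minima at the two ends of the path at B3LYP-D3(BJ)/def2-SVP in the gas phase. B3LYP-D3(BJ)/def2-SVP puts this step's reaction energy too low: on the same geometries ωB97M-V/def2-TZVP gives +15.0 kcal/mol.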